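In `[CH2:8]=[S+:3][O-:2].C/[CH:5]=[CH:7]\C=O>>C[C@@H:5]1[CH2:8][S:3][O:2][C@@H:7]1C=O` two bonds have to be made, C8-C5 and O2-C7, and none of the drawn bonds breaks. C8-S3 drops to a single bond in the same step, and C5-C7 drops to a single bond in the same step as well. One reactant, `[CH2:8]=[S+:3][O-:2]`, is drawn with its methylene carbon C8 doubly bonded to S3, which bears a formal positive charge, and with O2, bearing a formal negative charge, singly bonded to S3. The other reactant, `C/[CH:5]=[CH:7]\C=O`, holds the double bond C5-C7, with a methyl group on C5 and a formyl group on C7, drawn cis to each other. Each reactant therefore offers two ends for the new bonds: C8 and O2 on one side, C5 and C7 on the other. The drawn product `C[C@@H:5]1[CH2:8][S:3][O:2][C@@H:7]1C=O` pairs them crosswise: C8 is bonded to C5, the carbon with the methyl group, and O2 is bonded to C7, the carbon with the formyl group. Walking round that product from C5 gives C8, S3, O2, C7 and then C5 again, a ring of five atoms with sulfur and oxygen as neighbours. S3-O2 is drawn as a single bond on both sides of the arrow, and in the product neither S3 nor O2 bears a formal charge. The methyl group and the formyl group stay outside the ring, on C5 and C7, which are now drawn as stereocentres. The carbon-oxygen double bond of the formyl group is drawn unchanged. At the saddle point the reacting atoms form a ring of five atoms, and the transition state is exo, with the formyl group s-cis to the reacting double bond C5-C7.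

Energies are electronic, at B3LYP-D3(BJ)/def2-SVP; the barrier is counted from the complex of the two partners; each number in a solvent rests on single points at the gas-phase geometries and is set against the gas phase; 0.5 kcal/mol or less counts as about the same. The calculation gives the step a barrier of 16.6 kcal/mol in the gas phase. C8, C5, C7, O2 and S3 are the atoms of the ring at that saddle point. Acetonitrile lowers the barrier by 0.7 kcal/mol in the conductor-like model and lowers it by 1.5 kcal/mol in SMD. Toluene lowers the barrier by 0.3 kcal/mol in the conductor-like model and lowers it by 1.0 kcal/mol in SMD: the first counts as about the same as in the gas phase. Between the two solvents in the conductor-like model the barrier differs by 0.4 kcal/mol, which counts as about the same. By charge is meant the IAO charge. The labelled atoms are C8, S3 and O2 of `[CH2:8]=[S+:3][O-:2]` and C5 and C7 of `C/[CH:5]=[CH:7]\C=O`, and at them C8-C5 and O2-C7 form, C8-S3 drops to a single bond, C5-C7 drops to a single bond, and S3-O2 is drawn single on both sides. At the transition state the labelled atoms bear 0.42 e less charge, signs aside, than at the reactant end of the path. Take 100 steps computed alike whose labelled atoms bear over 0.10 e less charge, signs aside, at the transition state: acetonitrile in the conductor-like model lowers the barrier in 31 of them, leaves it about the same in 35 and raises it in 34; this step is among the 31 with the lower barrier; in SMD acetonitrile lowers this step's barrier. This step's gas-phase barrier is better taken from ωB97M-V/def2-TZVP, which on the same geometries gives 25.2 kcal/mol.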